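`O=[C:4]1[CH2:7][CH2:8][N:9]1c1ccncc1`

The bonds in question are C7-C4, C8-N9, C7-C8 and N9-C4, all four in the ring of `O=[C:4]1[CH2:7][CH2:8][N:9]1c1ccncc1>>O=[C:4]=[N:9]c1ccncc1.[CH2:7]=[CH2:8]`. C7-C4 breaks and C8-N9 breaks. C7-C8 rises to a double bond, and N9-C4 rises to a double bond.

The ring as drawn has four atoms, and it gives two molecules, the isocyanate `O=[C:4]=[N:9]c1ccncc1` and the alkene `C=C`. C4 keeps its oxygen and N9 keeps the six-membered ring that it carries; that ring holds none of the changing bonds. As drawn, from left to right, this step is a [2+2] cycloreversion of a beta-lactam to an alkene and an isocyanate.

One molecule stands on the left of the arrow, two stand on the right, and a saddle point lies between them. What is open? How high is that saddle point? From which starting point is its height counted? And what becomes of the number when the method for the energy changes on the same structures?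

The height comes first. What follows is electronic energy at ωB97M-V/def2-TZVP on geometries from B3LYP-D3(BJ)/def2-SVP in the gas phase wherever nothing else is named, with each barrier counted from the reactant at its lowest located minimum. The step faces a 60.5 kcal/mol barrier in electronic energy above the reactant at its lowest located minimum at ωB97M-V/def2-TZVP//B3LYP-D3(BJ)/def2-SVP in the gas phase.

Now the starting point. The left side holds one molecule, the beta-lactam `O=C1CCN1c1ccncc1`. Counted from the end of the path itself, the step shows a 60.5 kcal/mol barrier in electronic energy above the minimum at the reactant end of the path at ωB97M-V/def2-TZVP//B3LYP-D3(BJ)/def2-SVP in the gas phase.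

The last question keeps the structures and changes the method. The barrier in electronic energy above the reactant at its lowest located minimum in the gas phase, always with the saddle point and the minima on both sides as optimised at B3LYP-D3(BJ)/def2-SVP, comes to 58.2 kcal/mol at B3LYP-D3(BJ)/def2-SVP, 63.1 kcal/mol at M06-2X/6-31G(d), 62.2 kcal/mol at ωB97X-D/def2-TZVP and 60.5 kcal/mol at ωB97M-V/def2-TZVP.

How far does each change of method move the number away from the level that supplied the geometries? In electronic energy in the gas phase, the change from B3LYP-D3(BJ)/def2-SVP to M06-2X/6-31G(d)//B3LYP-D3(BJ)/def2-SVP raises the barrier, counted from the reactant at its lowest located minimum, by 4.8 kcal/mol. For the second comparison, in electronic energy in the gas phase, the change from B3LYP-D3(BJ)/def2-SVP to ωB97X-D/def2-TZVP//B3LYP-D3(BJ)/def2-SVP raises the barrier, counted from the reactant at its lowest located minimum, by 4.0 kcal/mol.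

Where does the step lead, once the two molecules have formed? The path closes with a reaction energy of 17.8 kcal/mol in electronic energy between the minima at the two ends of the path at B3LYP-D3(BJ)/def2-SVP in the gas phase. The step carries a reaction energy of 18.5 kcal/mol in electronic energy between the minima at the two ends of the path at ωB97M-V/def2-TZVP//B3LYP-D3(BJ)/def2-SVP in the gas phase.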